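In `CCC[C@H:7]1[CH2:2][C@H:11]2[CH:8]=[CH:9][C@@H:6]1[CH:5]=[CH:1]2>>CCC[CH:7]=[CH2:2].[cH:11]1[cH:8][cH:9][cH:6][cH:5][cH:1]1`, a propyl group sits on C7, and its neighbour C2 is a methylene carbon; C7 is bonded to the bridgehead C6, and C2 to the bridgehead C11. As drawn, from left to right, this step is a retro-Diels-Alder loss of an alkene from a bicyclooctadiene to an arene. The reactant is a bicyclic hydrocarbon in which three two-carbon bridges link C6 and C11: C8-C9 and C5-C1 are drawn as double bonds, and C7-C2 as a single bond. Each bridgehead carries one hydrogen and three carbon neighbours. The product side holds two separate molecules, the alkene `[CH2:2]=[CH:7]CCC` and benzene `[cH:11]1[cH:8][cH:9][cH:6][cH:5][cH:1]1`. C11-C2 and C6-C7 break, and no bond forms between atoms that are unbonded in the reactant. C7-C2 rises to a double bond, the one double bond of the alkene. C6 and C11 each keep two carbon neighbours in benzene, where they stand in one ring with C8, C9, C5 and C1. C11-C8, C11-C1, C9-C6 and C6-C5 are drawn single in the reactant and gain double-bond character in benzene. C8-C9 and C5-C1, drawn double in the reactant, stand as ring bonds of benzene beside them. Electronic energies in the gas phase are used throughout; both levels are run on one set of geometries, from B3LYP-D3(BJ)/def2-SVP; a reaction energy is the difference between the separate, relaxed molecules of the two sides. For this step the calculation gives a reaction energy of -6.3 kcal/mol at B3LYP-D3(BJ)/def2-SVP and of -1.6 kcal/mol at ωB97M-V/def2-TZVP, a shift of +4.7 kcal/mol. Over 149 counted steps of this class, the shift has its median at +3.6 kcal/mol; +2.4 kcal/mol to +5.3 kcal/mol holds eight of ten; among those counted, this step lies inside that span. For a further step of this class, the reaction energy at ωB97M-V/def2-TZVP is estimated as the one at B3LYP-D3(BJ)/def2-SVP plus 3.6 kcal/mol, usually to within 1.7 kcal/mol, as far as that span reaches from the median; such a margin covers the move from one level to the other and says nothing of the error left at the second. For this step the rule yields -6.3 kcal/mol plus 3.6 kcal/mol, that is -2.7 kcal/mol, against -1.6 kcal/mol at ωB97M-V/def2-TZVP, a gap of 1.1 kcal/mol, inside the margin.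

How often such an estimate holds was counted on some computed cases of the class; for further cases it may hold less often.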